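`N#C[C:8]1(C#N)[CH2:6][N:9]1c1ccccc1`

Two cyano groups sit on C8, a phenyl group sits on N9, and C6 carries two hydrogens: `N#C[C:8]1(C#N)[CH2:6][N:9]1c1ccccc1>>N#C[C-:8](C#N)[N+:9](c1ccccc1)=[CH2:6]`. The drawn reactant holds a three-membered ring, and the drawn product holds none. C8-C6 breaks, and N9-C6 rises to a double bond.

As drawn, from left to right, this step is a ring opening of an aziridine to an azomethine ylide.

From these structures one would expect the two cyano groups to spread the negative charge developing on C8. The forecaster mistakenly reasoned that the phenyl group on N9 would likewise spread the positive charge, but no resonance form carries that charge from the iminium nitrogen into the phenyl ring. The forecaster thought that opening the small ring would push the step toward the open form. It concluded that the barrier should stay below that of an unactivated analogue. It expected delocalisation over the cyano groups and, on its mistaken premise, the phenyl ring to keep the open form close above the closed ring in energy.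

To put numbers on these questions, what follows is electronic energy at ωB97M-V/def2-TZVP on geometries from B3LYP-D3(BJ)/def2-SVP in the gas phase wherever nothing else is named, with each barrier counted from the reactant at its lowest located minimum. The step has to cross a barrier of 32.3 kcal/mol in electronic energy above the reactant at its lowest located minimum at ωB97M-V/def2-TZVP//B3LYP-D3(BJ)/def2-SVP in the gas phase. The blind forecast of 23.0 kcal/mol for the barrier in electronic energy above the reactant at its lowest located minimum at ωB97M-V/def2-TZVP//B3LYP-D3(BJ)/def2-SVP in the gas phase was 9.3 kcal/mol too low.

The same saddle point can be quoted in other kinds of energy. The first of these is a barrier of 30.9 kcal/mol in electronic energy with zero-point energy above the reactant at its lowest located minimum at ωB97M-V/def2-TZVP//B3LYP-D3(BJ)/def2-SVP in the gas phase, and next comes a barrier of 30.9 kcal/mol in enthalpy above the reactant at its lowest located minimum at ωB97M-V/def2-TZVP//B3LYP-D3(BJ)/def2-SVP in the gas phase. The free energy of activation is the difference in free energy between the saddle point and the reactant, the quantity that enters the rate of a step. The calculation arrives at a barrier of 30.7 kcal/mol in free energy (harmonic, 1 atm) above the reactant at its lowest located minimum at ωB97M-V/def2-TZVP//B3LYP-D3(BJ)/def2-SVP in the gas phase, and then at a barrier of 30.7 kcal/mol in free energy (harmonic, 1 M) above the reactant at its lowest located minimum at ωB97M-V/def2-TZVP//B3LYP-D3(BJ)/def2-SVP in the gas phase. Its counterparts are a barrier of 30.8 kcal/mol in free energy (low modes after Grimme, 1 atm) above the reactant at its lowest located minimum at ωB97M-V/def2-TZVP//B3LYP-D3(BJ)/def2-SVP in the gas phase and a barrier of 30.8 kcal/mol in free energy (low modes after Grimme, 1 M) above the reactant at its lowest located minimum at ωB97M-V/def2-TZVP//B3LYP-D3(BJ)/def2-SVP in the gas phase.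

The structures can also stay fixed while the method of computing their energies changes. Keeping the structures of the saddle point and of the minima on both sides as B3LYP-D3(BJ)/def2-SVP gave them, the barrier in electronic energy above the reactant at its lowest located minimum in the gas phase is 24.3 kcal/mol at B3LYP-D3(BJ)/def2-SVP, 24.9 kcal/mol at B3LYP-D3(BJ)/def2-TZVP, 29.9 kcal/mol at ωB97X-D/def2-SVP, 30.7 kcal/mol at ωB97X-D/def2-TZVP and 32.3 kcal/mol at ωB97M-V/def2-TZVP. Each of these can be read as a shift from the method that supplied the geometries. To begin with, in electronic energy in the gas phase, the change from B3LYP-D3(BJ)/def2-SVP to B3LYP-D3(BJ)/def2-TZVP//B3LYP-D3(BJ)/def2-SVP moves the barrier, counted from the reactant at its lowest located minimum, by 0.6 kcal/mol, which counts as about the same. Next, in electronic energy in the gas phase, the change from B3LYP-D3(BJ)/def2-SVP to ωB97X-D/def2-SVP//B3LYP-D3(BJ)/def2-SVP raises the barrier, counted from the reactant at its lowest located minimum, by 5.6 kcal/mol. Finally, in electronic energy in the gas phase, the change from B3LYP-D3(BJ)/def2-SVP to ωB97X-D/def2-TZVP//B3LYP-D3(BJ)/def2-SVP raises the barrier, counted from the reactant at its lowest located minimum, by 6.4 kcal/mol.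

Continuum surroundings come last, and two media are on hand, each in two models. For the first medium, going from the gas phase to a conductor-like polarizable continuum model of acetonitrile at B3LYP-D3(BJ)/def2-SVP, in electronic energy, lowers the barrier, counted from the reactant at its lowest located minimum, by 2.0 kcal/mol, and going from the gas phase to the SMD (solvation model based on density) continuum model of acetonitrile at B3LYP-D3(BJ)/def2-SVP, in electronic energy, lowers the barrier, counted from the reactant at its lowest located minimum, by 1.8 kcal/mol. For the second, going from the gas phase to a conductor-like polarizable continuum model of toluene at B3LYP-D3(BJ)/def2-SVP, in electronic energy, moves the barrier, counted from the reactant at its lowest located minimum, by 0.9 kcal/mol, which counts as about the same, while going from the gas phase to the SMD (solvation model based on density) continuum model of toluene at B3LYP-D3(BJ)/def2-SVP, in electronic energy, lowers the barrier, counted from the reactant at its lowest located minimum, by 1.2 kcal/mol.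

The step ends at the open form, `C=[N+](c1ccccc1)[C-](C#N)C#N`. Its balance is a reaction energy in electronic energy between the minima at the two ends of the path at ωB97M-V/def2-TZVP//B3LYP-D3(BJ)/def2-SVP in the gas phase that comes to 6.5 kcal/mol. Beside it stands a reaction energy in electronic energy between the minima at the two ends of the path at B3LYP-D3(BJ)/def2-SVP in the gas phase that comes to -1.6 kcal/mol. The last entry is a reaction energy in electronic energy between the separate, relaxed molecules of the two sides at ωB97M-V/def2-TZVP//B3LYP-D3(BJ)/def2-SVP in the gas phase that comes to 6.5 kcal/mol. The blind forecast of 7.0 kcal/mol for the reaction energy in electronic energy between the separate, relaxed molecules of the two sides at ωB97M-V/def2-TZVP//B3LYP-D3(BJ)/def2-SVP in the gas phase was 0.5 kcal/mol too high, which counts as a hit.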